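`C[C:6](C)=[O+:3][O-:7].C1COC(C[OH:2])O1>>C[C:6](C)([O:3][OH:7])[O:2]CC1OCCO1`

`C[C:6](C)=[O+:3][O-:7].Fc1cc(F)cc(C[OH:2])c1>>C[C:6](C)([O:3][OH:7])[O:2]Cc1cc(F)cc(F)c1`

The two reactions shown share their class: either one, taken from left to right as drawn, is an addition of the O-H bond of a single water or alcohol molecule across a carbonyl oxide, computed in the gas phase.

The single change between the two structures is the ring on the alcohol's methylene carbon: a five-membered 1,3-dioxolan-2-yl ring in the 1,3-dioxolan-2-yl member, a six-membered 3,5-difluorophenyl ring in the 3,5-difluorophenyl member. On the left-hand side of each reaction stand two separate molecules. One is the carbonyl oxide, with two methyl groups on C6, a double bond from C6 to O3, a positive charge on O3 and a negative charge on O7. The other is the alcohol, whose O2 carries H2. On the right-hand side stands one molecule with no formal charges. There C6 bears both O2 and O3, and the former H2 is on O7, at the end of a chain that runs from C6 through O3. For both members the new bonds are C6-O2, between the alcohol oxygen and the carbonyl oxide carbon, and O7-H2, between the end oxygen and the hydrogen that came from the alcohol. The O2-H2 bond is lost, and C6-O3 drops to a single bond. The changed group is on none of these atoms. On the left-hand side it is attached to the methylene carbon next to O2, with that one carbon between the group and O2. On the right-hand side two atoms, the methylene carbon and O2, stand between the group and C6.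

One definition serves both members: right-hand side less left-hand side, taken between the separate, relaxed molecules of the two sides; the four reaction energies are computed at B3LYP-D3(BJ)/def2-SVP for the gas phase; the four numbers rest on the structures optimised at B3LYP-D3(BJ)/def2-SVP, on which the harmonic frequencies are computed at the same level; a difference of 1.0 kcal/mol or less is too close to call; above that, the lower reaction energy is the more negative or less positive one; each free energy is that of ideal gases at 1 atm and 298.15 K; both reactions join two molecules into one; the entropy lost with the free motion of two molecules enters only the free energy, with a plus sign.

Taken in electronic energy, the reaction energy is -47.7 kcal/mol in the 1,3-dioxolan-2-yl member's case and -43.8 kcal/mol in the 3,5-difluorophenyl member's; the difference comes to 3.9 kcal/mol, and the lower value belongs to the 1,3-dioxolan-2-yl member.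

For the reaction energy in free energy the calculation returns -30.7 kcal/mol for the 1,3-dioxolan-2-yl member and -28.3 kcal/mol for the 3,5-difluorophenyl member; the 1,3-dioxolan-2-yl member's reaction energy is the lower of the two, by 2.4 kcal/mol.

The difference, the 3,5-difluorophenyl member's reaction energy less the 1,3-dioxolan-2-yl member's, is what a formal exchange would cost or give: the 3,5-difluorophenyl member's reaction forwards together with the 1,3-dioxolan-2-yl member's backwards.

The shifts from electronic energy to free energy are +17.0 kcal/mol (the 1,3-dioxolan-2-yl member) and +15.5 kcal/mol (the 3,5-difluorophenyl member): the difference goes from +3.9 kcal/mol to +2.4 kcal/mol, a change of 1.5 kcal/mol.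

For this class the count runs over 132 pairs, which draw on 95 reactions: a pair's difference changes by a median of 0.7 kcal/mol, against 15.4 kcal/mol for a reaction energy alone, both as sizes; in eight pairs out of ten the change is 1.6 kcal/mol or less; a lower member can be named in electronic energy in 87 pairs: in free energy the same member is lower in 79, the other in 1, and the call is too close in 7; this pair was itself counted.

On a further pair from this class, carry the difference in electronic energy over unchanged; eight times out of ten the difference in free energy lies within 1.6 kcal/mol of that; the ranking is kept in 79 of 87 ranked pairs; the 0.7 kcal/mol of a difference compares with 15.4 kcal/mol for a reaction energy on its own: at least double; whether the harmonic treatment is right in itself, these counts do not say.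

The rule, applied to this pair, misses by 1.5 kcal/mol, within the 1.6 kcal/mol allowed; and the 1,3-dioxolan-2-yl member keeps the lower reaction energy from electronic energy to free energy.

How often such an estimate holds was counted on some computed cases of the class; for further cases it may hold less often.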